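Start with what you can read off the drawing, and ask which groups sit on or next to the reacting atoms. Here is the methyl member as a reaction: `CC1=[CH:10][C@@H:9]2[N:8]=[N:3][C@@:11]1(C)[N:2]=[N:5]2>>Cc1[c:11](C)[n:3][n:8][cH:9][cH:10]1.[N:5]#[N:2]`. Here is the reactant of its partner, with the same labels: `C[Si](C)(C)C[C:7]1=[CH:10][C@H:9]2[N:8]=[N:3][C@:11]1(C)[N:2]=[N:5]2`. You see two nitrogen bridges spanning C11 and C9. C11 carries a methyl group in both members, and C9 carries a hydrogen. Which bonds must break? C11-N2 and N5-C9, and N2 and N5 leave as the dinitrogen molecule `N#N`. In the drawn product, C11-N3 and C9-N8 gain double-bond character and N8-N3 drops to a single bond.

What has been changed? One group, on the ring carbon C7: a methyl group in one member, a (trimethylsilyl)methyl group in the other. Where does that put it? C7 is bonded to C11, and C11 loses a bond. The group therefore stands next to a reacting atom and on neither of the carbons that lose a bond.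

What would one expect from the drawing alone? The forecaster reasoned that neither group would conjugate directly with the ring. It thought the silicon-bearing group might donate slightly more. The forecaster assumed that both bonds would loosen nearly in concert with little charge developing, and it concluded that silicon would have almost nothing to stabilize. One would expect the two barriers to be essentially the same.

The level is ωB97M-V/def2-TZVP//B3LYP-D3(BJ)/def2-SVP in the gas phase, the energies are given in electronic energy and a barrier is counted from the reactant at its lowest located minimum, unless something else is named. The blind forecast that the two barriers would come out about the same does not hold: the barrier in electronic energy above the reactant at its lowest located minimum at ωB97M-V/def2-TZVP//B3LYP-D3(BJ)/def2-SVP in the gas phase for the (trimethylsilyl)methyl member, 3.4 kcal/mol, is higher than that for the methyl member, 1.9 kcal/mol. As for the size of the separation, the blind forecast of 0.4 kcal/mol for the gap between the two barriers in electronic energy above the reactant at its lowest located minimum at ωB97M-V/def2-TZVP//B3LYP-D3(BJ)/def2-SVP in the gas phase came out 1.1 kcal/mol too small. Read from one member to the other, the barrier in electronic energy above the reactant at its lowest located minimum at ωB97M-V/def2-TZVP//B3LYP-D3(BJ)/def2-SVP in the gas phase of the (trimethylsilyl)methyl member lies 1.5 kcal/mol above that of the methyl member.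

Now look inside the two transition states. By bond order is meant the Wiberg bond order in the IAO basis, by charge the IAO charge, at B3LYP-D3(BJ)/def2-SVP. C11 is the atom beside the changed group. The bond to ask about is therefore C11-N2, and then N5-C9. How far has each come? At the transition state of the methyl member, C11-N2 and N5-C9 are about equally far along, and at the transition state of the (trimethylsilyl)methyl member, C11-N2 and N5-C9 are about equally far along. What about the progress and the charges on the reacting atoms, member against member? The two members are about the same in the share of its change in bond order that C11-N2 has made, the share of its change in bond order that N5-C9 has made, the charge on C11, the charge on N2, the charge on N5 and the charge on C9, all at the transition state. Where on the path do you find these saddle points? The transition state is early in both members.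

And where does the step end? The reaction energy in electronic energy between the separate, relaxed molecules of the two sides at ωB97M-V/def2-TZVP//B3LYP-D3(BJ)/def2-SVP in the gas phase for the methyl member, -61.7 kcal/mol, and that for the (trimethylsilyl)methyl member, -61.8 kcal/mol, are about the same.

One more look, this time at the level of the geometries: the barrier in electronic energy above the reactant at its lowest located minimum at B3LYP-D3(BJ)/def2-SVP in the gas phase for the methyl member, 1.0 kcal/mol, is lower than that for the (trimethylsilyl)methyl member, 2.7 kcal/mol.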